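How high is the barrier of the step `CC(C)(c1ccc(Br)cc1)[C:1]#[CH:3].C[S:4][OH:5]>>CC(C)(c1ccc(Br)cc1)[C:1](=[CH2:3])[S@:4](C)=[O:5]`, and how does that height depend on the kind of energy and on the starting point of the count?

The alkyne carbon C1 bears a quaternary carbon, which holds two methyl groups and a para-bromophenyl ring. C3 is the terminal alkyne carbon and bears one hydrogen. In the other reactant, S4 bears a methyl group and O5, and O5 bears H5. C3-H5 forms, C1-S4 forms and O5-H5 breaks. The step drawn here, read from left to right, is a syn addition of a sulfenic acid to an alkyne over five centres, giving the vinyl sulfoxide.

The forecaster reasoned that the sulfur lone pair should overlap well with the alkyne pi system. It expected the hydrogen to move easily within the same ring. The forecaster expected the quaternary carbon on C1 to raise the barrier because the sulfur would arrive at that atom. The forecaster reasoned that a sulfenic acid should lie high in energy and that a sulfoxide should be well stabilized. It therefore expected a clearly downhill reaction.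

For what follows, the level is ωB97M-V/def2-TZVP//B3LYP-D3(BJ)/def2-SVP in the gas phase and the energies are given in electronic energy, unless something else is named; a barrier is counted from the separated molecules. The calculation gives a barrier in electronic energy above the separated molecules at ωB97M-V/def2-TZVP//B3LYP-D3(BJ)/def2-SVP in the gas phase that comes to 10.0 kcal/mol. As for the height of the climb, the blind forecast of 24.0 kcal/mol for the barrier in electronic energy above the separated molecules at ωB97M-V/def2-TZVP//B3LYP-D3(BJ)/def2-SVP in the gas phase lies 14.0 kcal/mol over the calculated value.

Zero-point energy comes first, with a barrier in electronic energy with zero-point energy above the separated molecules at ωB97M-V/def2-TZVP//B3LYP-D3(BJ)/def2-SVP in the gas phase that comes to 8.9 kcal/mol. Enthalpy comes next, with a barrier in enthalpy above the separated molecules at ωB97M-V/def2-TZVP//B3LYP-D3(BJ)/def2-SVP in the gas phase that comes to 8.1 kcal/mol. Free energy then shows a barrier in free energy (harmonic, 1 atm) above the separated molecules at ωB97M-V/def2-TZVP//B3LYP-D3(BJ)/def2-SVP in the gas phase that comes to 22.4 kcal/mol.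

The treatment of low modes after Grimme gives each vibration an entropy between that of a harmonic oscillator and that of a free rotor, closer to the rotor the softer the vibration, while zero-point energy and enthalpy stay harmonic. With that treatment the saddle point stands at a barrier in free energy (low modes after Grimme, 1 atm) above the separated molecules at ωB97M-V/def2-TZVP//B3LYP-D3(BJ)/def2-SVP in the gas phase that comes to 22.8 kcal/mol. A change of standard state leads to a barrier in free energy (harmonic, 1 M) above the separated molecules at ωB97M-V/def2-TZVP//B3LYP-D3(BJ)/def2-SVP in the gas phase that comes to 20.5 kcal/mol. The same change under the Grimme treatment leads to a barrier in free energy (low modes after Grimme, 1 M) above the separated molecules at ωB97M-V/def2-TZVP//B3LYP-D3(BJ)/def2-SVP in the gas phase that comes to 20.9 kcal/mol.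

From where is the climb counted? The complex of the two partners is the other starting point, and there the calculation places a barrier in electronic energy above the complex of the two partners at ωB97M-V/def2-TZVP//B3LYP-D3(BJ)/def2-SVP in the gas phase that comes to 18.2 kcal/mol. From that complex, free energy shows a barrier in free energy (harmonic, 1 atm) above the complex of the two partners at ωB97M-V/def2-TZVP//B3LYP-D3(BJ)/def2-SVP in the gas phase that comes to 18.6 kcal/mol. The Grimme treatment, counted from there, shows a barrier in free energy (low modes after Grimme, 1 atm) above the complex of the two partners at ωB97M-V/def2-TZVP//B3LYP-D3(BJ)/def2-SVP in the gas phase that comes to 17.6 kcal/mol.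

The step ends with a reaction energy in electronic energy between the separate, relaxed molecules of the two sides at ωB97M-V/def2-TZVP//B3LYP-D3(BJ)/def2-SVP in the gas phase that comes to -30.4 kcal/mol. The blind forecast of -30.0 kcal/mol for the reaction energy in electronic energy between the separate, relaxed molecules of the two sides at ωB97M-V/def2-TZVP//B3LYP-D3(BJ)/def2-SVP in the gas phase lies 0.4 kcal/mol over the calculated value and counts as a hit. The path has a reaction energy in electronic energy between the minima at the two ends of the path at ωB97M-V/def2-TZVP//B3LYP-D3(BJ)/def2-SVP in the gas phase that comes to -22.2 kcal/mol. Its geometry level shows a reaction energy in electronic energy between the minima at the two ends of the path at B3LYP-D3(BJ)/def2-SVP in the gas phase that comes to -15.8 kcal/mol.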